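Notes to self, starting from the groups at the reacting atoms, with the step as drawn: `O=C(C[C:1](CC(=O)C(F)(F)F)=[O+:9][O-:6])C(F)(F)F.C[OH:5]>>C[O:5][C:1](CC(=O)C(F)(F)F)(CC(=O)C(F)(F)F)[O:9][OH:6]`. As drawn, from left to right, this step is an addition of the O-H bond of a single water or alcohol molecule across a carbonyl oxide, computed in the gas phase.

The left side holds two molecules. In the carbonyl oxide, C1 is double-bonded to O9, O9 carries a formal plus charge, and O6, bonded to O9, carries a formal minus charge. C1 bears no hydrogen. Its two other substituents are identical: each is a methylene group joined to a ketone carbonyl, and the ketone carbon bears a trifluoromethyl group. The reacting atoms of this molecule are C1, O9 and O6, with the two methylene carbons right next to C1. The other molecule is methanol, in which O5 bears a methyl group and H5.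

The right side holds one molecule, with no formal charges. Here C1 has four single bonds: to O5, to O9 and to the two methylene carbons. O5 is a methoxy oxygen on C1. O9 links C1 to O6, and O6 ends that chain with the former H5, which makes a hydroperoxide group on the same carbon as the methoxy group.

Two bonds are new on the product side: C1-O5 and O6-H5. One bond is gone: O5-H5. H5 passes from O5 to O6. C1-O9 drops to a single bond.

The comparison is of electronic energies in the gas phase; by reaction energy is meant the difference between the separate, relaxed molecules of the two sides; the two levels differ in how the energy is computed, not in the structures: the geometries are those of B3LYP-D3(BJ)/def2-SVP. This step's reaction energy is -47.5 kcal/mol at B3LYP-D3(BJ)/def2-SVP and -37.9 kcal/mol at B3LYP-D3(BJ)/def2-TZVP; that is a shift of +9.6 kcal/mol. In this class, with 95 steps counted, the shift has a median of +8.8 kcal/mol, eight of ten from +6.6 kcal/mol to +10.3 kcal/mol; among those counted, this step lies inside that span. On a further step of the class, the reaction energy at B3LYP-D3(BJ)/def2-TZVP is estimated as the one at B3LYP-D3(BJ)/def2-SVP plus 8.8 kcal/mol, usually to within 2.2 kcal/mol, as far as that span reaches from the median; the margin is on the shift between the two levels alone, not on how accurate either level is. On this step: -47.5 kcal/mol plus 8.8 kcal/mol gives -38.7 kcal/mol; at B3LYP-D3(BJ)/def2-TZVP the calculation gives -37.9 kcal/mol, a gap of 0.8 kcal/mol, inside the margin.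

How often such an estimate holds was counted on some computed cases of the class; for further cases it may hold less often.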